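`CO[B:2](OC)[CH2:6][C:5]#[CH:7].CC(=O)OC[CH:3]=[O:1]`

As drawn, two methoxy groups sit on the boron, B2, and the methylene carbon C6 bonded to it carries the alkyne, whose far end, C7, holds one hydrogen; on the other partner, the aldehyde carbon C3 holds one hydrogen and an acetoxymethyl group beside its oxygen, O1: `CO[B:2](OC)[CH2:6][C:5]#[CH:7].CC(=O)OC[CH:3]=[O:1]>>CO[B:2](OC)[O:1][C@H:3](COC(C)=O)[CH:7]=[C:5]=[CH2:6]`.

The step drawn here, read from left to right, is a propargylboration of an aldehyde, in which the far end of the triple bond takes the carbonyl carbon over a ring of six.

The left side has two molecules. The boron partner is a boronic ester with a propargyl group on boron, and B2 has three bonds, two to methoxy oxygens and one to C6. The other partner is the acetate ester of glycolaldehyde, and its aldehyde group is the C3-O1 double bond. The right side has one molecule, which is both an allene and a borate ester.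

Two bonds are new on the product side. C7-C3 joins the alkyne end to the aldehyde carbon, and B2-O1 joins the boron to the aldehyde oxygen. C6-B2 is gone, so B2 passes from C6 to O1 and has three oxygens around it in the product. C5-C6 rises to a double bond, and C7-C5 drops from a triple to a double bond, which gives the allene chain C7, C5, C6. O1-C3 drops to a single bond.

In the product, C6 is a terminal methylene, C5 holds no hydrogen and has a double bond on each side, and C7 holds its one hydrogen and the bond to C3. C3 has four different partners: hydrogen, O1, C7 and the acetoxymethyl group. It is drawn with one configuration.

Only the level of the energy changes: the geometries are those of B3LYP-D3(BJ)/def2-SVP; each reaction energy is taken between the separate, relaxed molecules of the two sides; the energies are electronic, in the gas phase.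

For this step the calculation gives a reaction energy of -48.7 kcal/mol at M06-2X/def2-TZVP and of -47.1 kcal/mol at ωB97M-V/def2-TZVP: a shift of +1.6 kcal/mol.

In this class, with 34 steps counted, the same change of level shifts the reaction energy by +1.7 kcal/mol in the median, by +1.4 kcal/mol to +2.3 kcal/mol in eight of ten; this step is among those counted and lies inside that span.

As to a further step of the class, add 1.7 kcal/mol to its reaction energy at M06-2X/def2-TZVP to estimate the one at ωB97M-V/def2-TZVP; the margin is 0.6 kcal/mol, as far as that span reaches from the median; the margin is on the shift between the two levels alone, not on how accurate either level is.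

For this step the rule yields -48.7 kcal/mol plus 1.7 kcal/mol, that is -47.0 kcal/mol; the calculation at ωB97M-V/def2-TZVP has -47.1 kcal/mol; the difference, 0.1 kcal/mol, is inside the margin.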